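The bonds that have to be made and broken here can be read off the drawn reaction, `O=c1o[cH:7][cH:1][cH:6][cH:3]1.CC(C)[C:4](C)=[CH2:9]>>CC(C)[C@:4]1(C)[C@@H:7]2OC(=O)[C@@H:3]([CH:6]=[CH:1]2)[CH2:9]1`. The step drawn here, read from left to right, is a Diels-Alder reaction of a 2-pyrone with an alkene.

Two bonds form. C3-C9 forms between a ring carbon of the pyrone and the methylene end of the alkene, and C7-C4 forms between the ring carbon next to the ring oxygen and the substituted end of the alkene. No atom leaves either partner, and what gets broken is double bonds that end up single. In the alkene, C9-C4 drops to a single bond. In the pyrone, with the ring drawn in alternating bonds, C3-C6 drops to a single bond and C1-C7 drops to a single bond, while C6-C1 rises to a double bond.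

Now the partners, atom by atom. The pyrone is a six-membered ring of five carbons and one oxygen, and one of those carbons bears a carbonyl oxygen, giving a cyclic ester. Walking round from the ring oxygen, one meets C7, C1, C6 and C3, and then the carbonyl carbon, which closes back onto the ring oxygen. Each of the four labelled carbons carries one hydrogen. C7 therefore has the ring oxygen as a direct neighbour, and C3 has the carbonyl carbon. The alkene has six carbons. C9 is its methylene end, with two hydrogens. C4 carries no hydrogen: it holds a methyl group and an isopropyl group.

In the product, C7 and C3 are the bridgeheads, each still with its one hydrogen. Three bridges of two atoms run between them. One is the ester group, ring oxygen and carbonyl carbon, carried over whole. One is C1 and C6, joined by the remaining double bond, with one hydrogen each. The third is C4 and C9, the former alkene carbons. C4 now has four carbon neighbours: its methyl group, its isopropyl group, C7 and C9. C9 is a methylene group between C3 and C4. C7 keeps the ring oxygen beside the new bond to C4.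

A bond's progress is the share made of its change in Wiberg bond order from end to end of the path; the energies, electronic, in the gas phase, at B3LYP-D3(BJ)/def2-SVP, count from the complex of the two partners. 26.2 kcal/mol is the barrier, -16.3 kcal/mol the reaction energy. The saddle point has C3-C9 at 2.20 Å (bond order 0.39) and C7-C4 at 2.24 Å (bond order 0.36). On the mean the two forming bonds have come 40% of their way at the saddle point; the 181 steps of its class computed alike show a median of 40%, eight of ten between 37% and 43%: this step lies inside that span. Of these steps the half with a reaction energy of -14.4 kcal/mol or under has its saddle points at a median of 40%, the other half at 41%: within a point of each other: in this class the two halves do not part; this step is of the more downhill half. From class to class: of the 167 classes computed alike, the third whose median reaction energies are the most downhill (-107.9 kcal/mol to -35.0 kcal/mol) has its classes' saddle points at a median of 26%, the middle third 39%, the third at the uphill end (-7.8 kcal/mol to +38.4 kcal/mol) 51%; this step's class, at -14.4 kcal/mol, is of the middle third; for related steps textbooks know this direction, the more downhill the earlier the saddle point, as the Hammond postulate. Eight of ten or more of the steps of this step's class keep within 3 points of its median; allow for as much on a next step of the class. On the same geometries the more reliable ωB97M-V/def2-TZVP gives this step a reaction energy of -23.6 kcal/mol. At ωB97M-V/def2-TZVP the median reaction energy for this step's class would be about -21 kcal/mol in place of -14.4 kcal/mol.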